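Question: how high is the barrier of the step `C[CH:6]=[O:8].C[CH2:9][N:3](N)N>>C[C@H:6]([O:8][CH2:9]C)[N:3](N)N` at each level of theory applied to its structures?

Answer: start with the groups on the reacting atoms. In the aldehyde, the carbonyl carbon C6 carries a methyl group and a hydrogen, and O8 is its oxygen. In the other reactant, N3 carries two amino groups and an ethyl group, and C9 is the methylene end of that ethyl group. In the product, C6 carries the same methyl group and hydrogen and is bonded to both O8 and N3, while C9 is bonded to O8. C6 now has four different groups, and the product is drawn with one configuration at that carbon.

Reading the two sides against each other, N3-C6 forms, C9-O8 forms and C9-N3 breaks. C6-O8 drops to a single bond. The two amino groups on N3, the methyl group on C6 and the methyl group of the ethyl unit stay as drawn. At the saddle point, N3, C6, O8 and C9 form a ring of four atoms.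

The saddle point and the minima on both sides were optimised at B3LYP-D3(BJ)/def2-SVP, and every other level is a single point on those structures. How high is the barrier at the level of the geometry? What do the other levels give on the same structures? By how much does each differ from the level of the geometry?

Energies are given in electronic energy at B3LYP-D3(BJ)/def2-SVP in the gas phase, unless something else is named, and a barrier is counted from the separated molecules. The calculation gives the step a barrier of 56.0 kcal/mol in electronic energy above the separated molecules at B3LYP-D3(BJ)/def2-SVP in the gas phase.

Now the single points. The one with the same basis set comes to a barrier of 62.8 kcal/mol in electronic energy above the separated molecules at B3LYP/def2-SVP//B3LYP-D3(BJ)/def2-SVP in the gas phase. The next single point yields a barrier of 63.1 kcal/mol in electronic energy above the separated molecules at M06-2X/def2-TZVP//B3LYP-D3(BJ)/def2-SVP in the gas phase. The remaining one arrives at a barrier of 61.8 kcal/mol in electronic energy above the separated molecules at ωB97M-V/def2-TZVP//B3LYP-D3(BJ)/def2-SVP in the gas phase.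

Now the shifts, taken in the same order. At B3LYP-D3(BJ)/def2-SVP, in electronic energy, the D3(BJ) dispersion term lowers the barrier, counted from the separated molecules, by 6.7 kcal/mol. Next, going from B3LYP-D3(BJ)/def2-SVP to M06-2X/def2-TZVP//B3LYP-D3(BJ)/def2-SVP, in electronic energy in the gas phase, raises the barrier, counted from the separated molecules, by 7.0 kcal/mol. Finally, going from B3LYP-D3(BJ)/def2-SVP to ωB97M-V/def2-TZVP//B3LYP-D3(BJ)/def2-SVP, in electronic energy in the gas phase, raises the barrier, counted from the separated molecules, by 5.7 kcal/mol.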